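Let us write the step on the board, `C[C:3]#[N:1].N[CH:8](N)[CH3:6]>>C/[CH:3]=[N:1]/[H].N[C:8](N)=[CH2:6]`, and start with the bonds. C3-H6 and N1-H8 have to form; H6-C6 and H8-C8 have to break. So H6 passes from C6 to C3, and H8 passes from C8 to N1. As drawn, C8-C6 rises to a double bond, and C3-N1 goes from the triple bond of `CC#N` to the double bond of `[H]/N=C/C`.

We take the saddle point and the minima on both sides as optimised at B3LYP-D3(BJ)/def2-SVP, and every other level we look at is a single point on those geometries. At the saddle point the reacting atoms form a ring of six atoms: C3, N1, H8, C8, C6 and H6.

Two questions are open on our board. How high does this saddle point stand above the two molecules? And what number does each of the other levels put on that barrier, and on the reaction energy?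

Barriers are counted from the separated molecules; unless something else is named they are given in electronic energy, in the gas phase, at B3LYP-D3(BJ)/def2-SVP. The step carries a 49.7 kcal/mol barrier in electronic energy above the separated molecules at B3LYP-D3(BJ)/def2-SVP in the gas phase.

Next we strip out the dispersion term and keep the basis set. That single point carries a 53.9 kcal/mol barrier in electronic energy above the separated molecules at B3LYP/def2-SVP//B3LYP-D3(BJ)/def2-SVP in the gas phase. Then come two levels, each with another functional and another basis set. The one of them gives a 61.9 kcal/mol barrier in electronic energy above the separated molecules at M06-2X/def2-TZVP//B3LYP-D3(BJ)/def2-SVP in the gas phase. The other gives a 61.9 kcal/mol barrier in electronic energy above the separated molecules at ωB97M-V/def2-TZVP//B3LYP-D3(BJ)/def2-SVP in the gas phase.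

Now we look at the far end of the step, `[H]/N=C/C` and `C=C(N)N` against the two reactants, taking the levels in the same order. We begin with a reaction energy in electronic energy between the separate, relaxed molecules of the two sides at B3LYP-D3(BJ)/def2-SVP in the gas phase that comes to 9.0 kcal/mol. Beside it we write a reaction energy in electronic energy between the separate, relaxed molecules of the two sides at B3LYP/def2-SVP//B3LYP-D3(BJ)/def2-SVP in the gas phase that comes to 9.0 kcal/mol. The next line on the board has a reaction energy in electronic energy between the separate, relaxed molecules of the two sides at M06-2X/def2-TZVP//B3LYP-D3(BJ)/def2-SVP in the gas phase that comes to 12.9 kcal/mol. The line under it has a reaction energy in electronic energy between the separate, relaxed molecules of the two sides at ωB97M-V/def2-TZVP//B3LYP-D3(BJ)/def2-SVP in the gas phase that comes to 12.2 kcal/mol.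

We turn to the differences in the barrier, again in the order we took the levels. At B3LYP-D3(BJ)/def2-SVP, in electronic energy, the D3(BJ) dispersion term lowers the barrier, counted from the separated molecules, by 4.2 kcal/mol. For the next entry, set against B3LYP-D3(BJ)/def2-SVP, M06-2X/def2-TZVP//B3LYP-D3(BJ)/def2-SVP raises the barrier, counted from the separated molecules, by 12.2 kcal/mol, both in electronic energy in the gas phase. And for the last entry, set against B3LYP-D3(BJ)/def2-SVP, ωB97M-V/def2-TZVP//B3LYP-D3(BJ)/def2-SVP raises the barrier, counted from the separated molecules, by 12.2 kcal/mol, both in electronic energy in the gas phase.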